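`C[Si](C)(C)/[CH:9]=[CH:3]/[CH2:1][Si:7](F)(F)F>>C[Si](C)(C)[C@H:9]([CH:3]=[CH2:1])[Si:7](F)(F)F`

`F[Si:7](F)(F)[CH2:1]/[CH:3]=[CH:9]/c1cccnc1>>F[Si:7](F)(F)[C@@H:9](c1cccnc1)[CH:3]=[CH2:1]`

The two reactions drawn here belong to one class: read from left to right, each is a 1,3-silyl shift of an allylsilane.

The single change between the two structures lies on C9: the trimethylsilyl member carries a trimethylsilyl group there, and the 3-pyridyl member carries a 3-pyridyl group, a six-membered ring with one nitrogen atom, joined to C9 through a ring carbon that has one further carbon between it and the nitrogen. The rest of the two reactants is the same. C1 is a methylene carbon that holds Si7, and Si7 bears three fluorine atoms; C1 is bonded to C3, and C3 is joined to C9 by a double bond, which places the varied group on the alkene carbon that is not bonded to C1. In both reactions Si7-C9 forms and Si7-C1 breaks, which carries Si7 from one end of the three-carbon chain to the other. C1-C3 rises to a double bond and C3-C9 drops to a single bond. The varied group stands directly on an atom that gains a bond, and its own bond to C9 is drawn alike on both sides. Each product has C9 as a saturated carbon bearing one hydrogen, the varied group, Si7 with its three fluorine atoms, and C3, while C3 and C1 make up a terminal vinyl group.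

The kind of energy and the medium stay the same throughout: electronic energy, in the gas phase; no structure is optimised anew for either level: the geometries are those of B3LYP-D3(BJ)/def2-SVP; a barrier means, for both members, the height above the reactant at its lowest located minimum; no lower barrier is named where the two lie within 1.0 kcal/mol. For the trimethylsilyl member the barrier at B3LYP-D3(BJ)/def2-SVP is 42.2 kcal/mol, for the 3-pyridyl member it is 47.6 kcal/mol, a gap of 5.4 kcal/mol with the trimethylsilyl member as the lower. The trimethylsilyl member comes to a barrier of 46.1 kcal/mol at B3LYP-D3(BJ)/def2-TZVP, the 3-pyridyl member to one of 50.2 kcal/mol: the two lie 4.1 kcal/mol apart, and the trimethylsilyl member has the lower barrier. With the change of level the trimethylsilyl member's barrier moves by +3.9 kcal/mol and the 3-pyridyl member's by +2.6 kcal/mol; the 3-pyridyl member's barrier less the trimethylsilyl member's makes a gap of +5.4 kcal/mol before the change and of +4.1 kcal/mol after, a move of 1.3 kcal/mol. Over 257 counted pairs, made of 198 reactions of this class, 1.3 kcal/mol is the median size of a barrier's move and 0.1 kcal/mol that of a gap's; eight of ten gaps move by 0.4 kcal/mol or less; where the gap is called at B3LYP-D3(BJ)/def2-SVP, in 166 pairs, the order holds at B3LYP-D3(BJ)/def2-TZVP in 157, turns in none and is too close to call in 9; this pair is among those counted. With a further pair of the class in view, the gap at B3LYP-D3(BJ)/def2-SVP stands for the gap at B3LYP-D3(BJ)/def2-TZVP, give or take 0.4 kcal/mol in eight cases of ten; the barriers themselves move at least twice as far: 1.3 kcal/mol in the median against 0.1 kcal/mol; none of these numbers says how accurate either level is. For this pair the gap's move is 1.3 kcal/mol: beyond the 0.4 kcal/mol that covers eight cases of ten; and the order stands: the lower barrier is the trimethylsilyl member's at B3LYP-D3(BJ)/def2-SVP and at B3LYP-D3(BJ)/def2-TZVP.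

How often such an estimate holds was counted on some computed cases of the class; for further cases it may hold less often.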